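The bonds to make and break can be read off `CC(C)[C:1]#[N+:3][C-:6](C)[CH:10]=[C:7](C)[CH3:9]>>CC(C)/[CH:1]=[N:3]/[C:6](C)=[CH:10]\[C:7](C)=[CH2:9]`: H9-C1 forms and H9-C9 breaks. On the left, H9 is bonded to the methyl carbon C9, and C1 is the carbon triply bonded to N3. N3 bears the positive charge, while C6 bears the negative charge and a methyl group. The atoms C7, C10, C6 and N3 lie along the chain between C9 and C1.

The drawing also moves the multiple bonds. C9-C7 rises to a double bond, C7-C10 drops to a single bond, C10-C6 rises to a double bond and C1-N3 drops from a triple to a double bond. Both formal charges are gone on the right. As drawn, from left to right, this step is a [1,6] shift of hydrogen from a methyl group, cis to the dipole on the far carbon of the vinyl group, to the nitrile carbon of a C-vinyl nitrile ylide, giving a 2-azatriene.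

How high is the saddle point between these two structures? The setting, unless another is named: electronic energy, ωB97M-V/def2-TZVP//B3LYP-D3(BJ)/def2-SVP, the gas phase, with a barrier measured from the reactant at its lowest located minimum. For this migration of H9, the calculation arrives at a barrier of 14.0 kcal/mol in electronic energy above the reactant at its lowest located minimum at ωB97M-V/def2-TZVP//B3LYP-D3(BJ)/def2-SVP in the gas phase.

From where else can that climb be counted? The left side holds one molecule, with no partner to be separated from it. The path has a starting point of its own, and the count from there comes out as a barrier of 14.0 kcal/mol in electronic energy above the minimum at the reactant end of the path at ωB97M-V/def2-TZVP//B3LYP-D3(BJ)/def2-SVP in the gas phase.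

What happens to the barrier when the method changes while the geometries stay? The barrier in electronic energy above the reactant at its lowest located minimum in the gas phase, always with the saddle point and the minima on both sides as optimised at B3LYP-D3(BJ)/def2-SVP, comes to 10.8 kcal/mol at B3LYP-D3(BJ)/def2-SVP, 12.5 kcal/mol at B3LYP/6-31G(d), 11.1 kcal/mol at B3LYP-D3(BJ)/6-31G(d), 11.7 kcal/mol at ωB97X-D/def2-SVP and 14.0 kcal/mol at ωB97M-V/def2-TZVP.

Each of these values can then be set against the value from the method that produced the geometries. In the comparison with the basis-set change and the missing dispersion term, from B3LYP-D3(BJ)/def2-SVP to B3LYP/6-31G(d)//B3LYP-D3(BJ)/def2-SVP the barrier, counted from the reactant at its lowest located minimum, rises by 1.7 kcal/mol; both barriers are in electronic energy in the gas phase. The next pair tells its own story: from B3LYP-D3(BJ)/def2-SVP to B3LYP-D3(BJ)/6-31G(d)//B3LYP-D3(BJ)/def2-SVP the barrier, counted from the reactant at its lowest located minimum, moves by 0.3 kcal/mol: the two values count as about the same; both barriers are in electronic energy in the gas phase. The remaining pair involves a different functional, and from B3LYP-D3(BJ)/def2-SVP to ωB97X-D/def2-SVP//B3LYP-D3(BJ)/def2-SVP the barrier, counted from the reactant at its lowest located minimum, moves by 0.9 kcal/mol: the two values count as about the same; both barriers are in electronic energy in the gas phase.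

Where does the step lead, once H9 has reached C1 and the open-chain product stands at the end of the path? The step has a reaction energy that comes to -19.3 kcal/mol in electronic energy between the minima at the two ends of the path at B3LYP-D3(BJ)/def2-SVP in the gas phase. It also has a reaction energy that comes to -25.0 kcal/mol in electronic energy between the minima at the two ends of the path at ωB97M-V/def2-TZVP//B3LYP-D3(BJ)/def2-SVP in the gas phase.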